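`Br[C:4]([CH:8]=[CH2:1])=[CH2:7].c1cc(C[CH:6]=[O:2])co1`

In the bromo member a bromine atom sits on C4 of the diene `C=CC(=C)Br`; in the acetoxy member an acetoxy group sits on the same atom of the diene `C=CC(=C)OC(C)=O`. The partner in both is the aldehyde `O=CCc1ccoc1`, and nothing else differs. For the bromo member the reaction as drawn is `Br[C:4]([CH:8]=[CH2:1])=[CH2:7].c1cc(C[CH:6]=[O:2])co1>>Br[C:4]1=[CH:8][CH2:1][O:2][C@@H:6](Cc2ccoc2)[CH2:7]1`. Two bonds form, C7-C6 and C1-O2, and a ring of six atoms closes. C4 itself gains no new bond. It is joined to C7, which does, and to C8, which stands between it and C1. The varied group thus sits next to one atom that gains a bond and two bonds away from the other diene atom that gains one. Along the way C4-C8 rises to a double bond, while C1-C8, C4-C7 and C6-O2 drop to single bonds.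

What does exchanging the bromine for the acetoxy group do to the barrier? How long are the two new bonds at each transition state? For the energies, here the level is ωB97M-V/def2-TZVP//B3LYP-D3(BJ)/def2-SVP in the gas phase, energies are told in electronic energy and a barrier is measured from the separated molecules, save where something else is named. Going from the bromo member to the acetoxy member lowers the barrier in electronic energy above the separated molecules at ωB97M-V/def2-TZVP//B3LYP-D3(BJ)/def2-SVP in the gas phase by 2.1 kcal/mol, from 23.5 kcal/mol to 21.4 kcal/mol.

That leaves the transition states, and for them charges are IAO charges and bond orders are Wiberg bond orders in the IAO basis, at B3LYP-D3(BJ)/def2-SVP. The bond to look at next is C7-C6, which ends on the carbon beside the varied group. In the optimised structures, C7-C6 at the transition state of the acetoxy member, 2.00 Å, is shorter than that bond at the transition state of the bromo member, 2.07 Å. C1-O2 closes at the other end of the diene. Here C1-O2 at the transition state of the acetoxy member, 2.07 Å, is longer than that bond at the transition state of the bromo member, 2.01 Å. How do the two new bonds stand to each other in the acetoxy structure? At the transition state of the acetoxy member, C7-C6 is further along than C1-O2. As to the place on the path, the transition state is central in both members. Among the reacting carbons, the two members are about the same in the charge on C7, the charge on C1 and the charge on C6, all at the transition state. At the oxygen the calculation finds -0.44 e on O2 at the transition state of the bromo member and -0.46 e on O2 at the transition state of the acetoxy member.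

Where does the step end? The reaction energy in electronic energy between the separate, relaxed molecules of the two sides at ωB97M-V/def2-TZVP//B3LYP-D3(BJ)/def2-SVP in the gas phase for the bromo member, -29.8 kcal/mol, is higher than that for the acetoxy member, -31.1 kcal/mol. Back at the barrier, the barrier in electronic energy above the separated molecules at B3LYP-D3(BJ)/def2-SVP in the gas phase for the bromo member, 17.3 kcal/mol, is higher than that for the acetoxy member, 15.5 kcal/mol. Which distance at the transition state goes along with the barrier in this pair?

In this pair the lower barrier in electronic energy above the separated molecules at ωB97M-V/def2-TZVP//B3LYP-D3(BJ)/def2-SVP in the gas phase goes with the shorter C7-C6 distance at the transition state.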